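Two bonds have to be made and broken in `Fc1cc(F)cc([N+:7](=[CH2:9])[CH-:10]/[CH:8]=[CH:1]\[CH3:6])c1>>Fc1cc(F)cc([N:7]([CH3:9])/[CH:10]=[CH:8]\[CH:1]=[CH2:6])c1`: H6-C9 forms and H6-C6 breaks. As drawn, from left to right, this step is a [1,6] shift of hydrogen from a methyl group, cis to the dipole on the far carbon of the vinyl group, to the methylene end of a vinyl azomethine ylide, giving an N-methyl-1-aminodiene. The reactant `[CH2:9]=[N+:7]([CH-:10]/[CH:8]=[CH:1]\[CH3:6])c1cc(F)cc(F)c1` is a neutral molecule with two formal charges: N7 carries the positive one and C10 the negative one. N7 bears three carbon substituents: the methylene carbon C9, joined to it by a double bond; C10, which holds one hydrogen; and a phenyl ring with fluorine atoms on the two carbons meta to nitrogen. From C10 the chain runs through C8 and C1, which share a double bond, to the methyl carbon C6, which holds H6 and two further hydrogens. The product `[CH2:6]=[CH:1]/[CH:8]=[CH:10]\[N:7]([CH3:9])c1cc(F)cc(F)c1` carries no formal charges. The former H6 is bonded to C9, which is now a methyl group on N7, and N7-C9 drops to a single bond. C6-C1 rises to a double bond, leaving C6 a terminal methylene carbon. C8-C10 rises to a double bond, and C1-C8 drops to a single bond. The geometries come from B3LYP-D3(BJ)/def2-SVP; the barriers, electronic energies in the gas phase, count from the reactant at its lowest located minimum. From B3LYP-D3(BJ)/def2-SVP to B3LYP-D3(BJ)/def2-TZVP this step's barrier goes from 4.9 kcal/mol to 6.9 kcal/mol: by +2.0 kcal/mol. The moves of 127 steps computed alike in its class have the median +2.2 kcal/mol; eight of ten are found in the span from +1.8 kcal/mol to +2.5 kcal/mol: this step lies inside that span. Take the barrier at B3LYP-D3(BJ)/def2-SVP of a next step computed alike and add the median of its class; the barrier at B3LYP-D3(BJ)/def2-TZVP should lie within 0.4 kcal/mol of that: eight of ten or more of the steps counted came within the allowance. For this step the sum of 4.9 kcal/mol and the median is 7.1 kcal/mol; the barrier at B3LYP-D3(BJ)/def2-TZVP is 6.9 kcal/mol, 0.2 kcal/mol away, within the allowance; without the median the distance is 2.0 kcal/mol. This step belongs to the 127 steps counted.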